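A student asks: what actually happens to the bonds in this step, and how high is the climb?

Let us take that slowly, with one pointed question to guide us: where does the hydrogen on sulfur end up, and how far has each bond moved by the time the system reaches the saddle point? Begin with the drawing: `C1C[C:1](=[O+:9][O-:8])C1.CCC(CC)[SH:3]>>CCC(CC)[S:3][C:1]1([O:9][OH:8])CCC1`. As drawn, from left to right, this step is an addition of the S-H bond of a single thiol molecule across a carbonyl oxide, computed in the gas phase. Partner A is `[O-:8][O+:9]=[C:1]1CCC1`, which bears C1, O8 and O9, and partner B is `CCC([SH:3])CC`, which bears S3 and H3.

Read the structures atom by atom. Partner A holds a four-membered ring of carbon atoms. C1 is a member of that ring and carries a double bond to O9, which bears a formal positive charge; O9 is joined to O8, which bears a formal negative charge. In partner B, S3 carries H3 and a carbon with two ethyl groups. Now look across the arrow. In the product, C1 stays in the ring and carries both S3 and O9, and O8, joined to O9, carries H3. So C1-S3 forms, O8-H3 forms, S3-H3 breaks, and C1-O9 drops to a single bond.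

That leaves open questions. Do these changes belong to one event, or does the path pause somewhere between the two ends? How long are the bonds at the saddle point? The charges are IAO charges and the bond orders are of Wiberg's kind, in the IAO basis, at B3LYP-D3(BJ)/def2-SVP.

The path runs in one stage, and along the path O8-H3 and S3-H3 change together. The optimised saddle point has 2.69 Å for C1-S3 and 1.53 Å for O8-H3 and 1.46 Å for S3-H3 at the transition state. For the bond that breaks, the starting value is an S3-H3 distance of 1.37 Å at the reactant end of the path.

How far has each bond come? C1-S3 has covered 22% of the way to its product bond order at the transition state, O8-H3 has covered 20% of the way to its product bond order, and S3-H3 has covered 19% of the way to its product bond order. At the transition state, O8-H3 and S3-H3 are about equally far along. The drawn double bond to O9 shows a C1-O9 bond order of 1.41 at the transition state. On average the three forming and breaking bonds stand at 20% of their change in bond order, and the saddle point is early.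

How high is the pass, then? Here the level is ωB97M-V/def2-TZVP//B3LYP-D3(BJ)/def2-SVP in the gas phase, energies are told in electronic energy with zero-point energy and a barrier is measured from the complex of the two partners, save where something else is named. The calculation gives a barrier of 3.6 kcal/mol at ωB97M-V/def2-TZVP//B3LYP-D3(BJ)/def2-SVP in the gas phase, in electronic energy with zero-point energy, above the complex of the two partners.

What does it cost to bend each partner into shape, and how strongly do the bent partners attract each other? The electronic distortion energy of partner A at B3LYP-D3(BJ)/def2-SVP in the gas phase, 6.7 kcal/mol, is larger than that of partner B, 5.1 kcal/mol. Once bent, the two partners meet with an electronic interaction energy of -20.8 kcal/mol between the two distorted partners at the transition state at B3LYP-D3(BJ)/def2-SVP in the gas phase.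

Which pair of frontier orbitals lies closer in energy? The gap from the HOMO of partner A to the LUMO of partner B at B3LYP-D3(BJ)/def2-SVP, 6.6 eV, is larger than the gap from the HOMO of partner B to the LUMO of partner A at B3LYP-D3(BJ)/def2-SVP, 4.4 eV.

And where does the step end? The path closes with a -35.2 kcal/mol reaction energy at ωB97M-V/def2-TZVP//B3LYP-D3(BJ)/def2-SVP in the gas phase, in electronic energy with zero-point energy, between the minima at the two ends of the path.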